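Which bonds have to be made and broken in `COc1ccccc1[CH2:4][CH2:2][O:1][C:6](SC)=[S:5]>>COc1ccccc1[CH:4]=[CH2:2].CS[C:6](=[O:1])[SH:5]`, and what stands on each side of the step? As drawn, from left to right, this step is a Chugaev elimination. H4-S5 has to form, while H4-C4 and C2-O1 have to break. The left side is one molecule, `COc1ccccc1[CH2:4][CH2:2][O:1][C:6](=[S:5])SC`, a xanthate ester in which a two-carbon chain links an aromatic ring to a dithiocarbonate group. C2 is the methylene carbon of that chain and carries O1. C4 is the benzylic carbon of the chain and carries H4, one of its two hydrogens. The aromatic ring on C4 has a methoxy group ortho to the chain. At the other end of the reacting atoms lies C6, the thiocarbonyl carbon, with O1 as its single-bonded oxygen, S5 as its double-bonded sulfur and a methylthio group as its third substituent. The right side is two molecules. One of them is `[CH2:2]=[CH:4]c1ccccc1OC`, an ortho-methoxystyrene, in which C4-C2 rises to a double bond and C4 and C2 form the vinyl group on the aromatic ring. The other is `CS[C:6](=[O:1])[SH:5]`, a dithiocarbonate with a thiol end. In this molecule O1-C6 rises to a double bond, C6-S5 drops to a single bond, and S5 bears the former H4. At the transition state the reacting atoms form a ring of six atoms. In this class one molecule becomes two; geometries, harmonic frequencies and energies are all computed at B3LYP-D3(BJ)/def2-SVP in the gas phase; both reaction energies are differences between the separate, relaxed molecules of the two sides, product side less reactant side. The correction of this step is -5.1 kcal/mol: its reaction energy is 15.2 kcal/mol in electronic energy and 10.1 kcal/mol with zero-point energy. Zero-point energy is what vibrations hold even at absolute zero; where one molecule splits, some of its vibrations turn into translation and rotation of the two parts, which takes from the product side's zero-point energy. Class aside, over 8,144 computed steps in which one molecule becomes two, none larger than 24 non-hydrogen atoms, the middle one of the corrections is -3.8 kcal/mol; four in five stay between -5.0 kcal/mol and -2.4 kcal/mol; a step of an unknown class can go by this: take 3.8 kcal/mol off its electronic reaction energy, give or take 1.4 kcal/mol. Set apart as this class, 152 counted steps show a median correction of -5.0 kcal/mol, with -5.5 kcal/mol to -4.5 kcal/mol for four in five; this step lies inside that range. The finer rule puts the reaction energy with zero-point energy of a further step of the class at its electronic reaction energy less 5.0 kcal/mol, margin 0.5 kcal/mol (how far that range reaches from its median); a margin here is on the correction alone, not on the reaction energy's own accuracy. On this step the coarser rule gives 11.4 kcal/mol against 10.1 kcal/mol computed: 1.3 kcal/mol apart, inside the coarser rule's margin of 1.4 kcal/mol. Worked with the class's median, 15.2 kcal/mol less 5.0 kcal/mol comes to 10.2 kcal/mol, 0.1 kcal/mol from the computed 10.1 kcal/mol, inside the class's margin of 0.5 kcal/mol; here the class's rule comes nearer.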